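`COC(=O)[C:8]1=[CH:6][C:5](=O)[CH2:1]1`

The bond changes at C5-C1, C5-C6, C6-C8 and C8-C1 are read from the labelled reaction `COC(=O)[C:8]1=[CH:6][C:5](=O)[CH2:1]1>>COC(=O)[C:8]([CH:6]=[C:5]=O)=[CH2:1]`. The step drawn here, read from left to right, is an electrocyclic ring opening of a cyclobutenone to a vinylketene. The reactant is a four-membered carbon ring with one ketone carbonyl, one carbon-carbon double bond and one methylene group among its ring members. In this ring, C5 is the carbonyl carbon, C1 is the methylene carbon, and C6 and C8 are the two alkene carbons. The product is an open-chain molecule with a ketene unit at one end and a methylene end at C1. C5-C1 breaks, and this is the one bond that is gone on the product side. No new connection between two atoms appears, and the other changes are changes of drawn order. C5-C6 rises to a double bond, and this gives the ketene unit. C8-C1 rises to a double bond, and this gives the methylene end. C6-C8 drops to a single bond, and this bond links the ketene unit to C8. At the reacting atoms, C8 carries the methyl ester group, C6 carries one hydrogen and C1 carries two hydrogens. A reaction energy here is the product side's energy less the reactant side's, taken between the reactant and the product, each at its lowest located minimum; everything here is at B3LYP-D3(BJ)/def2-SVP in the gas phase, the geometries and harmonic frequencies too; the class is one in which one molecule becomes another; free energies are for ideal gases at 298.15 K, each species at 1 atm. In electronic energy the reaction energy is -9.9 kcal/mol, in free energy -10.6 kcal/mol: this step's correction comes to -0.7 kcal/mol. The number of molecules stays the same, so translation and nearly all rotation carry over: the entropy term alone comes to -0.2 kcal/mol; zero-point energy and thermal enthalpy make up the other -0.5 kcal/mol of the correction. Class aside, over 14,077 computed steps in which one molecule becomes another, none larger than 26 non-hydrogen atoms, 0.0 kcal/mol is the median correction, and from -1.7 kcal/mol to +2.8 kcal/mol lie four in five; a step of an unknown class can go by its electronic reaction energy alone, give or take 2.8 kcal/mol. In this one class 919 steps are counted: median correction -1.8 kcal/mol, four fifths of them between -2.7 kcal/mol and -0.9 kcal/mol; the step told here stands over that range. On a further step of the class the estimate of the reaction energy in free energy is its electronic reaction energy less 1.8 kcal/mol, give or take 0.9 kcal/mol, that range's farthest reach from its median; a margin here is on the correction alone, not on the reaction energy's own accuracy. Here the rule by the count of molecules leaves -9.9 kcal/mol as it stands, and the calculation gives -10.6 kcal/mol: a gap of 0.7 kcal/mol, inside that rule's margin of 2.8 kcal/mol. With the class's median instead, -9.9 kcal/mol less 1.8 kcal/mol makes -11.7 kcal/mol, 1.1 kcal/mol away from the computed -10.6 kcal/mol, outside the class's margin of 0.9 kcal/mol; here the coarser rule comes nearer.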